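Student: How high is the barrier when dihydrogen adds to this cyclopropyl imine and opens the ring, and how near did a forecast made from the drawings alone come?

Tutor: Begin with what the forecaster could see. It had the two reactants, `[H]/[N:9]=[C:3](\C)[C:2]1(N)C[CH:7]1C` and `[H][H]`, the product `C/[C:3]([NH2:9])=[C:2](/N)C[CH2:7]C`, and the list of bonds that change. It saw no energy, no length and no bond order of the calculation. The whole step, with labels, is `[H]/[N:9]=[C:3](\C)[C:2]1(N)C[CH:7]1C.[H][H]>>C/[C:3]([NH2:9])=[C:2](/N)C[CH2:7]C`.

Read the drawings yourself. In the reactant C2 and C7 are two members of a three-membered ring. C2 carries an amino group and the imine carbon C3, and C3 is doubly bonded to N9. C7 carries a methyl group. Between reactant and product, C7-Ha forms, N9-Hb forms, Hb-Ha breaks and C7-C2 breaks. C3-N9 drops to a single bond, and C2-C3 rises to a double bond. The reacting atoms Hb, Ha, C7, C2, C3 and N9 form a ring of six atoms at the transition state.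

Now the reasoning toward the guesses. The forecaster reasoned that opening the small ring and making an alkene with two amino groups should release much energy, and that this should pull the barrier down. Against that, the forecaster argued that the bond in dihydrogen is very strong, and that cleaving the ring bond would demand an awkward arrangement. It reasoned that the barrier should therefore resemble those of other two-hydrogen transfers to delocalised systems, and that the ring opening should trim it somewhat. For the geometry, the forecaster expected the bond between the two hydrogens to be stretched appreciably but not completely. It thought that the new bond from nitrogen to hydrogen would be a good deal formed. The forecaster judged bond making and bond breaking to be roughly balanced, and it concluded that the transition state should be central.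

Next, the saddle point itself. The calculation gives C7-Ha at 1.55 Å and N9-Hb at 1.64 Å and Hb-Ha at 0.95 Å and C7-C2 at 2.19 Å at the transition state. One word on terms: by bond order is meant the Wiberg bond order in the IAO basis, by charge the IAO charge, at B3LYP-D3(BJ)/def2-SVP on the data set's geometries. On the ring bond, C7-C2 has made 75% of its change in bond order at the transition state, and on dihydrogen, Hb-Ha has made 47% of its change in bond order. On the two new bonds to hydrogen, C7-Ha has made 43% of its change in bond order, and N9-Hb has made 33% of its change in bond order. By these bond orders, bond breaking runs ahead of bond making, whereas the forecaster had expected a rough balance. Across the four, on average the four forming and breaking bonds stand at 49% of their change in bond order. The calculation also gives a synchronicity of 0.83 at the transition state.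

The question of height needs a convention: what follows is electronic energy at B3LYP-D3/TZVP in the gas phase wherever nothing else is named, with each barrier counted from the separate reactants, each as the data set optimised it on its own. The RGD1 data set reports no path followed from this saddle point at a DFT level; it assigned the saddle point to this reaction with a trained classifier; the energies, at B3LYP-D3/TZVP, are the set's own, and the bond orders and charges are ours, at B3LYP-D3(BJ)/def2-SVP on the set's geometries. The calculation gives a barrier in electronic energy at B3LYP-D3/TZVP in the gas phase (above the separate reactants, each as the data set optimised it on its own) that comes to 47.9 kcal/mol. Between the two sides it gives a reaction energy of -41.4 kcal/mol in electronic energy at B3LYP-D3/TZVP in the gas phase (between the molecules of the two sides, each as the data set optimised it on its own). For the way back it gives a reverse barrier of 89.2 kcal/mol in electronic energy at B3LYP-D3/TZVP in the gas phase (above the product as the data set optimised it on its own).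

Now item by item. On the barrier: the blind forecast of 41.0 kcal/mol for the barrier in electronic energy at B3LYP-D3/TZVP in the gas phase (above the separate reactants, each as the data set optimised it on its own) was 6.9 kcal/mol too low. On the bond between the two hydrogens: the blind forecast of 1.05 Å for Hb-Ha at the transition state was 0.10 Å too long, which counts as a hit. On the new bond at nitrogen: the forecast of 1.35 Å for N9-Hb was 0.29 Å too short. On the position of the saddle point: the blind forecast that the transition state would be central holds: the saddle point is central. A second calculation, at the more reliable ωB97M-V/def2-TZVP//B3LYP-D3(BJ)/def2-SVP and with each molecule at its lowest located minimum, gives this step a forward barrier of 57.6 kcal/mol.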